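Start with the bonds in this reaction, `C[Si](C)(C)/[C:3]([C:7](C)=[CH2:2])=[CH:9]/[CH3:1]>>C[Si](C)(C)/[C:3](=[C:7](\C)[CH3:2])[CH:9]=[CH2:1]`: H1-C2 has to be made, and H1-C1 has to be broken. Can you see where H1 sits? On the left it stands on C1, the methyl end of the chain C1, C9, C3, C7, C2. On the right it stands on C2, which begins as a methylene end. That chain has five carbons, with the trimethylsilyl group on C3 and a methyl group on C7. And the double bonds? Read them off the drawing: C9-C3 drops to a single bond and C7-C2 drops to a single bond, while C1-C9 rises to a double bond and C3-C7 rises to a double bond.

The step drawn here, read from left to right, is a [1,5]-sigmatropic hydrogen shift.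

The saddle point and the minima on both sides were optimised at B3LYP-D3(BJ)/def2-SVP in the gas phase. Every other level you meet in this case is a single point on those same geometries. What does each of those levels do to the barrier? And what does the barrier read at each of them? The level is B3LYP-D3(BJ)/def2-SVP in the gas phase, the energies are given in electronic energy and a barrier is counted from the reactant at its lowest located minimum, unless something else is named.

Take the shifts now, one level at a time. Begin with a change of basis set alone: going from B3LYP-D3(BJ)/def2-SVP to B3LYP-D3(BJ)/6-31G(d)//B3LYP-D3(BJ)/def2-SVP, in electronic energy in the gas phase, raises the barrier, counted from the reactant at its lowest located minimum, by 1.6 kcal/mol. Now change the functional and keep the basis set: going from B3LYP-D3(BJ)/def2-SVP to PBE0-D3(BJ)/def2-SVP//B3LYP-D3(BJ)/def2-SVP, in electronic energy in the gas phase, lowers the barrier, counted from the reactant at its lowest located minimum, by 1.7 kcal/mol. Next, functional and basis set both change: going from B3LYP-D3(BJ)/def2-SVP to PBE0-D3(BJ)/def2-TZVP//B3LYP-D3(BJ)/def2-SVP, in electronic energy in the gas phase, moves the barrier, counted from the reactant at its lowest located minimum, by 0.7 kcal/mol: the two values count as about the same. One further functional comes in on that same larger basis set: going from B3LYP-D3(BJ)/def2-SVP to ωB97M-V/def2-TZVP//B3LYP-D3(BJ)/def2-SVP, in electronic energy in the gas phase, raises the barrier, counted from the reactant at its lowest located minimum, by 4.6 kcal/mol.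

How high is the barrier itself, then? Level after level on the same structures (the saddle point and the minima on both sides, from B3LYP-D3(BJ)/def2-SVP), the barrier in electronic energy above the reactant at its lowest located minimum in the gas phase reads 35.9 kcal/mol at B3LYP-D3(BJ)/def2-SVP, 37.5 kcal/mol at B3LYP-D3(BJ)/6-31G(d), 34.2 kcal/mol at PBE0-D3(BJ)/def2-SVP, 35.2 kcal/mol at PBE0-D3(BJ)/def2-TZVP and 40.5 kcal/mol at ωB97M-V/def2-TZVP.

And the two ends of the path? For the step as drawn, the calculation has a reaction energy that comes to 2.6 kcal/mol in electronic energy between the reactant and the product, each at its lowest located minimum at B3LYP-D3(BJ)/def2-SVP in the gas phase. Beside it stand a reaction energy that comes to 2.7 kcal/mol in electronic energy between the reactant and the product, each at its lowest located minimum at B3LYP-D3(BJ)/6-31G(d)//B3LYP-D3(BJ)/def2-SVP in the gas phase and a reaction energy that comes to 2.5 kcal/mol in electronic energy between the reactant and the product, each at its lowest located minimum at PBE0-D3(BJ)/def2-SVP//B3LYP-D3(BJ)/def2-SVP in the gas phase. The two remaining levels give a reaction energy that comes to 2.5 kcal/mol in electronic energy between the reactant and the product, each at its lowest located minimum at PBE0-D3(BJ)/def2-TZVP//B3LYP-D3(BJ)/def2-SVP in the gas phase and a reaction energy that comes to 2.7 kcal/mol in electronic energy between the reactant and the product, each at its lowest located minimum at ωB97M-V/def2-TZVP//B3LYP-D3(BJ)/def2-SVP in the gas phase.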